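The bonds to be made and broken can be read from the reaction as drawn: `Fc1cccc([N+:9]([CH-:6][CH:1]=[CH2:5])=[CH2:2])c1>>Fc1cccc([N:9]2[CH:6]=[CH:1][CH2:5][CH2:2]2)c1`. As drawn, from left to right, this step is a 1,5-electrocyclisation of a C-vinyl azomethine ylide. C2-C5 is the one new bond, and no bond breaks outright. N9-C2 drops to a single bond, C1-C5 drops to a single bond, and C6-C1 rises to a double bond. The reactant is an open chain with a formal plus charge on N9 and a formal minus charge on C6. N9 is double-bonded to C2 and single-bonded to C6, and C6 is joined to the vinyl unit of C1 and C5. C2 and C5 are methylene ends with two hydrogens each, while C6 and C1 carry one hydrogen each. The sole group beyond hydrogen at these atoms is the aryl group on N9, a phenyl ring with fluorine meta to the nitrogen. The product is a neutral dihydropyrrole, a five-membered ring of N9, C6, C1, C5 and C2, in which C2 and C5 are neighbouring methylene groups. Barriers are heights above the reactant at its lowest located minimum; nothing was optimised in a solvent model: the gas-phase geometries are kept, and the energy in such a model is computed on them as they are; all barriers rest on electronic energies from B3LYP-D3(BJ)/def2-SVP. For this step a barrier of 8.5 kcal/mol in a conductor-like polarizable continuum model of acetonitrile stands beside one of 7.9 kcal/mol in the SMD (solvation model based on density) continuum model of acetonitrile, and the shift is -0.6 kcal/mol. In the class as counted, 169 steps, the shift of the barrier has -0.5 kcal/mol as its median and -0.6 kcal/mol to -0.3 kcal/mol as the span of eight in ten; this step, itself counted, lies at the lower edge of that span. Should a further step of the class come up, to get the barrier in the SMD model of acetonitrile, take 0.5 kcal/mol off the one in the conductor-like model of acetonitrile, the margin being 0.2 kcal/mol, the span's greatest distance from the median; the margin is on the shift alone, not on how true either model is. This step's barrier by the rule is 8.5 kcal/mol less 0.5 kcal/mol, which is 8.0 kcal/mol; the barrier computed in the SMD model of acetonitrile is 7.9 kcal/mol, and that leaves 0.1 kcal/mol, inside the margin; the barrier in the conductor-like model of acetonitrile, left as it is, lies 0.6 kcal/mol from the value computed in the SMD model of acetonitrile.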